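Two new bonds are needed in `Cl[C:2]1=[CH:1][CH:5]=[CH:6]C1.Fc1ccc([CH:7]=[O:8])cc1>>Fc1ccc([C@@H:7]2[C@H:6]3C[C@:2](Cl)([CH:1]=[CH:5]3)[O:8]2)cc1`. C6-C7 forms between the ring carbon at one end of the diene and the aldehyde carbon, and C2-O8 forms between the chlorine-bearing carbon at its other end and the aldehyde oxygen. None of the drawn bonds is lost outright: C7-O8, C1-C2 and C6-C5 each drop to a single bond, while C5-C1 rises to a double bond. The step drawn here, read from left to right, is a hetero-Diels-Alder reaction of a diene with a heterodienophile. At the saddle point the reacting atoms form a ring of six atoms, in the endo arrangement. This saddle point and the minima on both sides were optimised at B3LYP-D3(BJ)/def2-SVP, and every other level discussed here is a single point on those geometries.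

Two questions are open. How high is this saddle point at each level, and how far does each value stand from that of the geometry's own level? Unless something else is named, barriers are counted from the separated molecules and given in electronic energy, in the gas phase, at B3LYP-D3(BJ)/def2-SVP. The geometry's own level gives a barrier that comes to 17.7 kcal/mol above the separated molecules, in electronic energy at B3LYP-D3(BJ)/def2-SVP in the gas phase. The first single point returns a barrier that comes to 26.5 kcal/mol above the separated molecules, in electronic energy at B3LYP/def2-SVP//B3LYP-D3(BJ)/def2-SVP in the gas phase. Three further single points run through one functional and three basis sets. The first of these yields a barrier that comes to 20.0 kcal/mol above the separated molecules, in electronic energy at ωB97X-D/def2-SVP//B3LYP-D3(BJ)/def2-SVP in the gas phase. The second yields a barrier that comes to 21.4 kcal/mol above the separated molecules, in electronic energy at ωB97X-D/6-311+G(d,p)//B3LYP-D3(BJ)/def2-SVP in the gas phase. The third yields a barrier that comes to 23.4 kcal/mol above the separated molecules, in electronic energy at ωB97X-D/def2-TZVP//B3LYP-D3(BJ)/def2-SVP in the gas phase. The last single point, with another functional, arrives at a barrier that comes to 19.5 kcal/mol above the separated molecules, in electronic energy at M06-2X/6-311+G(d,p)//B3LYP-D3(BJ)/def2-SVP in the gas phase.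

What separates the two ends of the step? The geometry's own level returns a -5.4 kcal/mol reaction energy between the separate, relaxed molecules of the two sides, in electronic energy at B3LYP-D3(BJ)/def2-SVP in the gas phase. Taken in the order used for the barriers, the single points open with a 3.1 kcal/mol reaction energy between the separate, relaxed molecules of the two sides, in electronic energy at B3LYP/def2-SVP//B3LYP-D3(BJ)/def2-SVP in the gas phase and then a -10.8 kcal/mol reaction energy between the separate, relaxed molecules of the two sides, in electronic energy at ωB97X-D/def2-SVP//B3LYP-D3(BJ)/def2-SVP in the gas phase. Next stand a -7.5 kcal/mol reaction energy between the separate, relaxed molecules of the two sides, in electronic energy at ωB97X-D/6-311+G(d,p)//B3LYP-D3(BJ)/def2-SVP in the gas phase and a -5.6 kcal/mol reaction energy between the separate, relaxed molecules of the two sides, in electronic energy at ωB97X-D/def2-TZVP//B3LYP-D3(BJ)/def2-SVP in the gas phase. The set ends with a -9.8 kcal/mol reaction energy between the separate, relaxed molecules of the two sides, in electronic energy at M06-2X/6-311+G(d,p)//B3LYP-D3(BJ)/def2-SVP in the gas phase.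

That leaves the distance of each barrier from the geometry's own level, in the same order. To begin, in electronic energy in the gas phase, the change from B3LYP-D3(BJ)/def2-SVP to B3LYP/def2-SVP//B3LYP-D3(BJ)/def2-SVP raises the barrier, counted from the separated molecules, by 8.8 kcal/mol. For the first basis set of the three, in electronic energy in the gas phase, the change from B3LYP-D3(BJ)/def2-SVP to ωB97X-D/def2-SVP//B3LYP-D3(BJ)/def2-SVP raises the barrier, counted from the separated molecules, by 2.3 kcal/mol. For the second, in electronic energy in the gas phase, the change from B3LYP-D3(BJ)/def2-SVP to ωB97X-D/6-311+G(d,p)//B3LYP-D3(BJ)/def2-SVP raises the barrier, counted from the separated molecules, by 3.7 kcal/mol. For the third, in electronic energy in the gas phase, the change from B3LYP-D3(BJ)/def2-SVP to ωB97X-D/def2-TZVP//B3LYP-D3(BJ)/def2-SVP raises the barrier, counted from the separated molecules, by 5.7 kcal/mol. Finally, in electronic energy in the gas phase, the change from B3LYP-D3(BJ)/def2-SVP to M06-2X/6-311+G(d,p)//B3LYP-D3(BJ)/def2-SVP raises the barrier, counted from the separated molecules, by 1.8 kcal/mol.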